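`CO/[CH:5]=[CH:3]/COC/[CH:7]=[CH:8]/[C:1](Cl)=[CH2:6]`

Two bonds have to be made, C6-C5 and C7-C3, in the step `CO/[CH:5]=[CH:3]/COC/[CH:7]=[CH:8]/[C:1](Cl)=[CH2:6]>>CO[C@@H:5]1[CH2:6][C:1](Cl)=[CH:8][C@@H:7]2COC[C@H:3]21`. Nothing has to break outright. Check the drawing all the same: C5-C3, C8-C7 and C6-C1 each drop to a single bond, and C1-C8 rises to a double bond. The step drawn here, read from left to right, is an intramolecular Diels-Alder reaction.

Take the atoms one at a time. C5 bears the methoxy group, C1 bears the chlorine, and C6 is a methylene end. C3 and C7 are already tied to each other through a chain of two methylene groups and one oxygen, so C7-C3 closes a ring inside one molecule. The other new bond, C6-C5, closes a second ring. As drawn, the product holds a six-membered ring that carries the chlorine and the methoxy group, fused to a five-membered ring with one oxygen in it. The double bond that remains is C1-C8, with the chlorine still on C1. Three carbons of the product, C5, C7 and C3, are drawn as stereocentres. At the saddle point the ring fusion at C7-C3 is trans.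

A sceptic wants the terms fixed before any figure. For all that comes, unless the sentence names something else, read every energy as electronic energy at B3LYP-D3(BJ)/def2-SVP in the gas phase and every barrier as measured from the minimum at the reactant end of the path. Bond orders are Wiberg bond orders in the IAO basis.

Where on the path does the transition state lie? In the calculation, the transition state is reached at 44% of the stretch of the path in which the bonds change. What do C6-C5 and C7-C3 measure at that spot, and what does the energy stand at? Once 44% of the stretch of the path in which the bonds change lies behind, the electronic energy at B3LYP-D3(BJ)/def2-SVP in the gas phase has come to 27.2 kcal/mol above the minimum at the reactant end of the path; C6-C5 measures 2.37 Å (bond order 0.32), C7-C3 measures 2.10 Å (0.41).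

How high is the barrier when it is taken at the level of the geometry, and how high at a second level? The calculation gives a barrier of 27.2 kcal/mol in electronic energy above the minimum at the reactant end of the path at B3LYP-D3(BJ)/def2-SVP in the gas phase. Beside it stands a barrier of 32.3 kcal/mol in electronic energy above the minimum at the reactant end of the path at ωB97M-V/def2-TZVP//B3LYP-D3(BJ)/def2-SVP in the gas phase.

Counted by the bond orders of the two forming bonds, how far along is this transition state? At the transition state the two forming bonds stand, on average, at 38% of their change in bond order; under 40% counts as early and over 60% as late, so it is early; the per cent of the stretch measures something else, the place on the way. Over the path as a whole, the path runs in one stage.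

What do C6-C5 and C7-C3 measure on the other side of the transition state? Once 96% of the stretch of the path in which the bonds change lies behind, the electronic energy at B3LYP-D3(BJ)/def2-SVP in the gas phase has come to 10.9 kcal/mol below the minimum at the reactant end of the path; C6-C5 measures 1.77 Å (bond order 0.88), C7-C3 measures 1.60 Å (0.93). A caution: the point at 96% of that stretch is not the path's end: its energy stands 17.7 kcal/mol above the minimum at the product end of the path. The step has a reaction energy that comes to -28.6 kcal/mol in electronic energy between the minima at the two ends of the path at B3LYP-D3(BJ)/def2-SVP in the gas phase.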